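`C[C:5](C)=[C:6]=O.CO[C:4]#[C:8]C`

Two methyl groups sit on C5 of the ketene `C[C:5](C)=[C:6]=O`, and C6, its neighbour, carries the oxygen. In the alkyne `CO[C:4]#[C:8]C`, C4 carries a methoxy group, and C8, at the other end of the triple bond, carries a methyl group. The product is `CO[C:4]1=[C:8](C)[C:5](C)(C)[C:6]1=O`. The step drawn here, read from left to right, is a [2+2] cycloaddition of a ketene with an alkyne to a cyclobutenone.

The product is one molecule with a four-membered ring, and that ring holds a ketone and a carbon-carbon double bond. Reading the labels across the arrow, two bonds form. C5-C8 is a new bond: the carbon with the two methyl groups is now joined to the methyl-bearing end of the alkyne. C6-C4 is the other new bond: the ketene carbon that carries the oxygen is now joined to the methoxy-bearing end. The drawing pairs the atoms that way round, and that pairing places the methoxy group on the ring carbon next to the ketone carbon. On the other side of the ledger, C5-C6, double in the ketene, drops to a single bond. C4-C8, triple in the alkyne, is a double bond in the product. Neither of these two atom pairs comes apart.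

Throughout this class two molecules become one; the geometries, the harmonic frequencies and the energies all come from one level, B3LYP-D3(BJ)/def2-SVP in the gas phase; both reaction energies are taken between the separate, relaxed molecules of the two sides, the reactant side's energy being taken off the product side's. The electronic reaction energy of this step, -56.7 kcal/mol, becomes -53.1 kcal/mol with zero-point energy: the correction amounts to +3.6 kcal/mol. Every vibration keeps some energy even at absolute zero, its zero-point energy; one molecule made from two has more vibrations than the two had together. Whatever the class, over 22,029 computed steps in which two molecules become one, the largest with 28 non-hydrogen atoms, the median correction is +4.5 kcal/mol, four in five from +3.4 kcal/mol to +5.6 kcal/mol; for a similar step of a class not counted here: add 4.5 kcal/mol to its electronic reaction energy; margin 1.1 kcal/mol. That count is mostly of cycloadditions, though, and a whole class of any kind can lie outside its margin. Set apart as this class, 76 counted steps show a median correction of +4.0 kcal/mol, with +3.5 kcal/mol to +5.2 kcal/mol for four in five; this step lies inside that range. To estimate the reaction energy with zero-point energy of a further step of this class, add 4.0 kcal/mol to its electronic reaction energy and allow 1.2 kcal/mol, as far as that range reaches from the median; neither margin says how accurate a reaction energy is at this level: each measures the spread of the correction. On this step, by the count of molecules alone, -56.7 kcal/mol plus 4.5 kcal/mol gives -52.2 kcal/mol, 0.9 kcal/mol from the computed -53.1 kcal/mol: inside the count's margin of 1.1 kcal/mol. By the class's rule the estimate is -56.7 kcal/mol plus 4.0 kcal/mol, or -52.7 kcal/mol: a gap of 0.4 kcal/mol to the computed -53.1 kcal/mol, inside that rule's margin of 1.2 kcal/mol; here the class's rule comes nearer.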